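Which groups sit on the reacting atoms? The reaction as drawn is `C[C:6]#[N+:8][S-:5].CO[CH:7]=[CH2:9]>>CO[C@H:7]1[C:6](C)=[N:8][S:5][CH2:9]1`.

As drawn, from left to right, this step is a 1,3-dipolar cycloaddition of a nitrile sulfide to an alkene.

In the nitrile sulfide `C[C:6]#[N+:8][S-:5]`, a methyl group sits on C6. C6 is triple-bonded to N8, which carries the formal positive charge, and N8 is bonded to S5, which carries the formal negative charge. In the alkene `CO[CH:7]=[CH2:9]`, a methoxy group and one hydrogen sit on C7, and C9 is a methylene end.

Which bonds change? C6-C7 forms, joining the carbon with the methyl group to the carbon with the methoxy group. S5-C9 forms, joining the sulfur to the methylene end. C7-C9 drops to a single bond, and C6-N8 is drawn as a double bond in the product.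

What is the product? `CO[C@H:7]1[C:6](C)=[N:8][S:5][CH2:9]1` is a ring of five atoms with no formal charges, and C7 in it is a stereocentre.

The structures are the gas-phase ones throughout, and a solvent model is laid on them in single-point calculations; a barrier is counted from the separated molecules; every barrier here is an electronic energy at B3LYP-D3(BJ)/def2-SVP. For this step a barrier of 8.7 kcal/mol in the gas phase stands beside one of 10.9 kcal/mol in a conductor-like polarizable continuum model of toluene; the shift with the change of medium is +2.2 kcal/mol. With 570 steps of this class counted, eight of ten shifts lie from +0.9 kcal/mol to +2.3 kcal/mol, around a median of +1.4 kcal/mol; this step belongs to those counted and lies within that span. With a further step of the class in view, the estimate of the barrier in the conductor-like model of toluene is the value in the gas phase plus 1.4 kcal/mol, the margin being 0.9 kcal/mol (so far does the span reach from its median); such a margin leaves the continuum model's own error aside; more than half of the median shift is margin here (0.9 kcal/mol of 1.4 kcal/mol): the direction carries to a further step, the size much less so. Carried out on this step, the rule gives 8.7 kcal/mol plus 1.4 kcal/mol, that is 10.1 kcal/mol; the calculation in the conductor-like model of toluene gives 10.9 kcal/mol, a distance of 0.8 kcal/mol, inside the margin; without the 1.4 kcal/mol of the rule the gap is 2.2 kcal/mol.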